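A chemist planning this reaction starts where the forecaster started: with the drawn structures, the list of bonds that change, the level, the medium and the question asked. The forecaster saw no energy, no length and no charge from the calculation. The reaction as drawn is `O=c1o[cH:6][cH:3][cH:1][cH:2]1.O=C/[CH:8]=[CH:5]/Cl>>O=C[C@H:8]1[C@H:6]2OC(=O)[C@H:2]([CH:1]=[CH:3]2)[C@@H:5]1Cl`. The step drawn here, read from left to right, is a Diels-Alder reaction of a 2-pyrone with an alkene. Partner A is `O=c1[cH:2][cH:1][cH:3][cH:6]o1`, which bears C1, C2, C3 and C6, and partner B is `O=C/[CH:8]=[CH:5]/Cl`, which bears C5 and C8.

Read the drawing first. Two bonds form, C2-C5 and C6-C8. C2-C1, C3-C6 and C5-C8 each drop to a single bond, and C1-C3 rises to a double bond. In partner A, C6 is joined to the ring oxygen and C2 is joined to the ring carbonyl carbon. In partner B, C5 bears the chlorine and C8 bears the aldehyde group.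

The forecaster reasoned that the ring oxygen would push its lone pair into the diene part of the ring. It reasoned that C2 would then be the more nucleophilic end and that C6 would be the less nucleophilic one. On partner B, the forecaster thought that the aldehyde group would draw density out of the alkene and make C5 the more electrophilic carbon. It expected C2 to pair with C5. C2-C5 should then be the shorter new bond at the transition state, and C6-C8 should trail it noticeably. For the height of the climb, the forecaster judged both partners to be only moderately activated. Partner A would give up some delocalization on reacting, and its lactone carbonyl would withdraw from the diene. The forecaster concluded that this would be no fast reaction. The forecaster expected a central transition state.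

Now the computed structure. The saddle point carries a single imaginary frequency of 498i cm-1, and of the stretching of the two forming bonds in the imaginary mode, C2-C5 makes up 53%. Take the new bond at the chlorine-bearing carbon. The optimised structure has C2-C5 at 2.16 Å at the transition state, on the way to C2-C5 at 1.55 Å at the product end of the path. The blind forecast of 2.15 Å for C2-C5 at the transition state is 0.01 Å shorter than the calculated value and counts as a hit. The new bond at the aldehyde-bearing carbon comes next, with C6-C8 at 2.18 Å and then C6-C8 at 1.54 Å at the product end of the path. The blind forecast of 2.45 Å for C6-C8 at the transition state is 0.27 Å longer than the calculated value. Set against each other, C2-C5 at the transition state, 2.16 Å, and C6-C8, 2.18 Å, are about the same.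

Lengths are one measure, and bond orders are another. Here, by bond order is meant the Wiberg bond order in the IAO basis, by charge the IAO charge, at B3LYP-D3(BJ)/def2-SVP. The two new bonds stand at C2-C5 with a bond order of 0.42 at the transition state and C6-C8 with a bond order of 0.38. Inside the ring of partner A the calculation has C1-C3 with a bond order of 1.51, C2-C1 with a bond order of 1.31 and C3-C6 with a bond order of 1.33. The alkene of partner B shows C5-C8 with a bond order of 1.37. Turning to the progress of the new bonds, C2-C5 has made 43% of its change in bond order, and C6-C8 has made 40% of its change in bond order. On average the two forming bonds stand at 41% of their change in bond order. The blind forecast that the transition state would be central holds: the transition state is central. Along the reaction coordinate, along the path the bonds change in one stage, and along the path C2-C5 and C6-C8 change together.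

That leaves the energy side of the step. For the energies, the setting, unless another is named: electronic energy, ωB97M-V/def2-TZVP//B3LYP-D3(BJ)/def2-SVP, the gas phase, with a barrier measured from the complex of the two partners. Looking at the frontier orbitals of the two partners, the gap from the HOMO of partner A to the LUMO of partner B at B3LYP-D3(BJ)/def2-SVP, 4.6 eV, is smaller than the gap from the HOMO of partner B to the LUMO of partner A at B3LYP-D3(BJ)/def2-SVP, 5.4 eV. As for the flow of charge, partner A has given up 0.07 e of charge at the transition state, and partner B has taken up 0.07 e of charge at the transition state.

A synthetic chemist also wants to know what it costs to bend the two molecules into shape. On that cost, the electronic distortion energy of partner B at B3LYP-D3(BJ)/def2-SVP in the gas phase, 15.3 kcal/mol, is smaller than that of partner A, 22.9 kcal/mol. Against it stands an electronic interaction energy of -20.7 kcal/mol between the two distorted partners at the transition state at B3LYP-D3(BJ)/def2-SVP in the gas phase. The whole path comes with a reaction energy of -19.5 kcal/mol at ωB97M-V/def2-TZVP//B3LYP-D3(BJ)/def2-SVP in the gas phase, in electronic energy, between the minima at the two ends of the path.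

Last comes the climb itself. One figure for it is a 17.4 kcal/mol barrier at B3LYP-D3(BJ)/def2-SVP in the gas phase, in electronic energy, above the separated molecules. The figure in the setting named above is a 28.1 kcal/mol barrier at ωB97M-V/def2-TZVP//B3LYP-D3(BJ)/def2-SVP in the gas phase, in electronic energy, above the complex of the two partners. The blind forecast of 18.5 kcal/mol for the barrier in electronic energy above the complex of the two partners at ωB97M-V/def2-TZVP//B3LYP-D3(BJ)/def2-SVP in the gas phase lies 9.6 kcal/mol under the calculated value.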